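Bonds to make and break, by atom label, read straight off this drawing: `C[N+:1]([C-:8](c1cccc(Cl)c1)[CH:2]=[CH2:9])=[CH2:5]>>C[N:1]1[C:8](c2cccc(Cl)c2)=[CH:2][CH2:9][CH2:5]1`. The step drawn here, read from left to right, is a 1,5-electrocyclisation of a C-vinyl azomethine ylide.

C5-C9 forms: that is the one new bond, and nothing on the list breaks outright. The other three entries are changes of order. N1-C5 drops to a single bond. C8-C2 rises to a double bond. C2-C9 drops to a single bond.

Now the reactant, walked along its chain. It is an open chain, and the one ring in it is the aryl ring. C5 is a methylene end, double-bonded to N1. N1 carries the formal plus charge and a methyl group, and it is singly bonded to C8. C8 carries the formal minus charge and has three neighbours: N1, C2 and the aryl ring, a phenyl ring with a chlorine meta to the point of attachment. C2 bears one hydrogen and is singly bonded to C8 and double-bonded to C9, the second methylene end. That makes five atoms in a row, C5, N1, C8, C2, C9, with a methylene group at each terminus. The bonds of the methyl group and of the aryl ring stand nowhere among the changes.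

The product has a new five-membered ring, N1, C8, C2, C9, C5, closed by C5-C9, and both formal charges are gone. The ring keeps one double bond, C8-C2, with the aryl group on C8 and one hydrogen on C2, while C5 and C9 are now ring methylene groups and N1 is a neutral ring nitrogen with its methyl group.

On geometries from B3LYP-D3(BJ)/def2-SVP throughout: electronic energies in the gas phase, with barriers from the reactant at its lowest located minimum. 10.8 kcal/mol at B3LYP/def2-SVP, 10.8 kcal/mol at B3LYP-D3(BJ)/def2-SVP: this step's barrier moves by 0.0 kcal/mol between the two. For that change the class's median is -0.5 kcal/mol over 93 steps computed alike; eight of ten lie between -1.0 kcal/mol and +0.1 kcal/mol; this step lies inside that span. A small median move, -0.5 kcal/mol: what counts on a next step of this class computed alike is the allowance, 0.6 kcal/mol around the barrier at B3LYP/def2-SVP with the median added: it held in eight of ten or more of these steps. For this step the sum is 10.3 kcal/mol and the barrier at B3LYP-D3(BJ)/def2-SVP 10.8 kcal/mol: 0.5 kcal/mol apart, within the allowance; with nothing added the two barriers lie 0.0 kcal/mol apart; this step is one of the 93 steps counted.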